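Study notes, one ring-forming step. One partner, `FC(F)[C:7]#[N+:1][S-:8]`, is an open chain of three atoms. C7 carries a difluoromethyl group and a triple bond to N1, N1 has a formal positive charge, and S8 at the chain end has a formal negative charge. The other partner, `CO[C:6]1=[CH:3]CCCC1=O`, is a six-membered ring with a ketone and one ring double bond, between C6 and C3. C6 carries a methoxy group and is bonded directly to the ketone carbon. C3 carries one hydrogen and is bonded to the first of three methylene groups, which lead round the ring to the ketone carbon.

The whole step as drawn: `FC(F)[C:7]#[N+:1][S-:8].CO[C:6]1=[CH:3]CCCC1=O>>CO[C@@:6]12C(=O)CCC[C@@H:3]1[C:7](C(F)F)=[N:1][S:8]2`.

Now read across the arrow. Two bonds form. The carbon end of the chain attaches at C3, the ring carbon that bears the hydrogen, so C7-C3 is a new bond. The sulfur end attaches at C6, the ring carbon that bears the methoxy group, so S8-C6 is the other new bond. C3-C6 drops to a single bond. The chain's carbon-nitrogen link is drawn triple on the left and double on the right, and the nitrogen-sulfur link is drawn single on both sides. Both formal charges are gone in the product. The product has a new five-membered ring of sulfur, nitrogen and three carbons, fused to the original six-membered ring. C6 now has four neighbours other than hydrogen: oxygen, sulfur, the ketone carbon and C3. C3 keeps its hydrogen, and the product is drawn with defined stereochemistry at both C3 and C6. The ketone and the difluoromethyl group come through unchanged.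

How high is the barrier for this step?

No structure was relaxed in a solvent: each number there rests on single points at the gas-phase geometries and is set against the gas phase; energies are electronic, at B3LYP-D3(BJ)/def2-SVP, the barrier counted from the complex of the two partners; 0.5 kcal/mol or less counts as about the same. The calculation gives this step a barrier of 2.2 kcal/mol in the gas phase. In the conductor-like model acetonitrile raises the barrier by 1.6 kcal/mol and toluene raises it by 0.9 kcal/mol. In SMD acetonitrile raises the barrier by 1.9 kcal/mol and toluene raises it by 1.2 kcal/mol. Which of the two continuum models is used, the conductor-like one or SMD, moves the barrier by no more than 0.5 kcal/mol for either solvent. The charges are IAO charges. As drawn, the labelled atoms are C7, N1 and S8 of the chain and C3 and C6 of the ring double bond: C7-C3 and S8-C6 form, C3-C6 drops to a single bond, and C7-N1 goes from a triple bond to a double bond. Signs aside, the labelled atoms bear about as much charge at the transition state as at the reactant end of the path. Take 100 steps computed alike whose labelled atoms bear about as much charge, signs aside, at the transition state: acetonitrile in the conductor-like model lowers the barrier in 51 of them, leaves it about the same in 33 and raises it in 16; this step is among the 16 with the higher barrier; in SMD acetonitrile raises this step's barrier.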